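Take a look at the reactant with me, `[C-:2]#[N+:4][c:7]1cccc(-c2cccc(OC)c2)c1`. You see two benzene rings joined by a single bond. One ring carries a methoxy group, and the other carries the isocyano group on C7. What sits on C7? N4 does, with a formal positive charge, and N4 is triply bonded to C2, which has a formal negative charge. Both ring neighbours of C7 carry hydrogen, and the second ring stands two ring bonds away from C7.

Now set the product beside it, `COc1cccc(-c2ccc[c:7]([C:2]#[N:4])c2)c1`. Which atom stands on the ring here? C2 does, and N4 is the end of the chain, with the formal charges gone. So count the changes: C7-N4 breaks and C7-C2 forms, while C2 and N4 stay triply bonded.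

The step drawn here, read from left to right, is a rearrangement of an isocyanide to a nitrile.

The saddle point and the minima on both sides were optimised at B3LYP-D3(BJ)/def2-SVP in the gas phase, and every other level you meet here is a single point on those geometries. How high is the barrier at the geometry's own level? What do the other levels give? How far apart are the numbers?

Unless something else is named, an energy here is an electronic energy at B3LYP-D3(BJ)/def2-SVP in the gas phase, and a barrier is counted from the reactant at its lowest located minimum. The step has a barrier in electronic energy above the reactant at its lowest located minimum at B3LYP-D3(BJ)/def2-SVP in the gas phase that comes to 42.1 kcal/mol. Next in line, the same step has a barrier in electronic energy above the reactant at its lowest located minimum at B3LYP/6-31G(d)//B3LYP-D3(BJ)/def2-SVP in the gas phase that comes to 38.7 kcal/mol. The remaining single point brings a barrier in electronic energy above the reactant at its lowest located minimum at B3LYP-D3(BJ)/6-31G(d)//B3LYP-D3(BJ)/def2-SVP in the gas phase that comes to 39.0 kcal/mol.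

What about the two ends of the step? You start from a reaction energy in electronic energy between the separate, relaxed molecules of the two sides at B3LYP-D3(BJ)/def2-SVP in the gas phase that comes to -19.2 kcal/mol. Beside it stands a reaction energy in electronic energy between the separate, relaxed molecules of the two sides at B3LYP/6-31G(d)//B3LYP-D3(BJ)/def2-SVP in the gas phase that comes to -21.6 kcal/mol. The third entry is a reaction energy in electronic energy between the separate, relaxed molecules of the two sides at B3LYP-D3(BJ)/6-31G(d)//B3LYP-D3(BJ)/def2-SVP in the gas phase that comes to -21.4 kcal/mol.

Back to the barriers, then: how far does each single point stand from the geometry's own level? In electronic energy in the gas phase, the change from B3LYP-D3(BJ)/def2-SVP to B3LYP/6-31G(d)//B3LYP-D3(BJ)/def2-SVP lowers the barrier, counted from the reactant at its lowest located minimum, by 3.4 kcal/mol. And for the remaining level, in electronic energy in the gas phase, the change from B3LYP-D3(BJ)/def2-SVP to B3LYP-D3(BJ)/6-31G(d)//B3LYP-D3(BJ)/def2-SVP lowers the barrier, counted from the reactant at its lowest located minimum, by 3.2 kcal/mol.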